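`c1coc([C:8]#[N+:6][CH-:7][C:1]2=[C:2]([CH3:5])CCC2)c1`

The bonds to make and break are H5-C8 and H5-C5, in `c1coc([C:8]#[N+:6][CH-:7][C:1]2=[C:2]([CH3:5])CCC2)c1>>c1coc(/[CH:8]=[N:6]/[CH:7]=[C:1]2/CCC[C:2]2=[CH2:5])c1`.

As drawn, from left to right, this step is a [1,6] shift of hydrogen from a methyl group, cis to the dipole on the far carbon of the vinyl group, to the nitrile carbon of a C-vinyl nitrile ylide, giving a 2-azatriene.

What is the molecule on the left? A furan ring is bonded, through its carbon next to the ring oxygen, to C8. C8 has a triple bond to N6, which carries the formal positive charge. N6 is bonded to C7, which carries the formal negative charge and one hydrogen. C7 is bonded to C1, and C1 has a double bond to C2 inside a carbocycle. That carbocycle has five members. C5 is the methyl group on C2, and H5 is one of its three hydrogens.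

What is the molecule on the right? It is uncharged. H5-C8 is the new bond, and C8 now bears the former H5 and the furan ring, with a double bond to N6. C7 still bears one hydrogen.

What is gone from the left side, and what takes its place? H5-C5 is lost, and C5 becomes a methylene end with two hydrogens. C5-C2 rises to a double bond. C1-C7 rises to a double bond as well, outside the ring. C2-C1 drops to a single bond.

Reaction energies are differences between the reactant and the product, each at its lowest located minimum; the geometries come from B3LYP-D3(BJ)/def2-SVP and stay the same at both levels; all energies are electronic energies in the gas phase.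

At B3LYP-D3(BJ)/def2-SVP this step's reaction energy is -20.9 kcal/mol; at ωB97M-V/def2-TZVP it is -23.4 kcal/mol: the reaction energy shifts by -2.5 kcal/mol.

For this class (166 counted steps), the same change of level shifts the reaction energy by -4.0 kcal/mol in the median, by -5.5 kcal/mol to -2.6 kcal/mol in eight of ten; this step, not one of those counted, lies over that span.

As to a further step of the class, its reaction energy at B3LYP-D3(BJ)/def2-SVP less 4.0 kcal/mol stands for the one at ωB97M-V/def2-TZVP, give or take 1.5 kcal/mol, as far as that span reaches from the median; that margin is on the change of level alone.

On this step: -20.9 kcal/mol less 4.0 kcal/mol gives -24.9 kcal/mol; at ωB97M-V/def2-TZVP the calculation gives -23.4 kcal/mol, 1.5 kcal/mol away, inside the margin; if the 4.0 kcal/mol is left out, the gap comes to 2.5 kcal/mol; since the margin is the span's longer side, a step beyond the end nearer the median can still lie inside it.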